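What the forecaster could see: the structures, the bonds that change, the level, the medium and what was asked. What it could not see: any number from the calculation.

The step as drawn is `C[S:1]CC1CCC1.N#C[CH2:7][Br:4]>>C[S@+:1](CC1CCC1)[CH2:7]C#N.[Br-:4]`. As drawn, from left to right, this step is a bimolecular alkylation of a sulfide by an alkyl halide to a sulfonium salt. Partner A is `C[S:1]CC1CCC1`, which bears S1, and partner B is `N#C[CH2:7][Br:4]`, which bears Br4 and C7.

S1 carries a methyl group and a cyclobutylmethyl group. The ring in partner A has four carbons. In partner B, C7 is a methylene carbon carrying Br4 and a cyano group. S1-C7 forms and C7-Br4 breaks. Two neutral molecules end as a sulfonium cation and a bromide anion.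

The forecaster reasoned that both alkyl groups on sulfur would leave it a soft, reasonably good nucleophile. It thought the ring would sit too far from sulfur to get in the way of the lone pairs. It judged bromide a good leaving group. The forecaster expected the cyano group to be the main activating feature. It pictured the pi system of that group overlapping the developing p orbital on C7 and spreading the partial negative charge there. It concluded that the barrier should be appreciably lower than for an unactivated primary bromide.

The forecaster reasoned that sulfur and bromide would both be large enough to keep the two partial bonds long at the transition state. It guessed a separate length for S1-C7 and for C7-Br4, each stretched beyond its equilibrium value. It argued that charge separation would normally push the transition state toward the product side, but that the polar medium and the cyano group would pull it back. The forecaster concluded that the transition state should be central.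

Now the calculation. The path runs in one stage, and its saddle point has a single imaginary frequency of 412i cm-1. S1-C7 makes up 53% of the stretching of the two forming and breaking bonds in the imaginary mode, and C7-Br4 makes up 47% of the stretching of the two forming and breaking bonds in the imaginary mode.

Bond lengths next. For the new bond the calculation has S1-C7 measuring 1.83 Å at the product end of the path and S1-C7 measuring 2.48 Å at the transition state. The forecast of 2.35 Å for S1-C7 came out 0.13 Å too short, which counts as a hit. The bond to bromine starts from C7-Br4 measuring 1.98 Å at the reactant end of the path and stands at C7-Br4 measuring 2.50 Å at the transition state. The forecast of 2.45 Å for C7-Br4 came out 0.05 Å too short, which counts as a hit.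

Lengths say where the atoms sit; how far the bonding has moved is a separate question. The bond orders are of Wiberg's kind, in the IAO basis and the charges are IAO charges, at B3LYP-D3(BJ)/ma-def2-SVP (with p functions on hydrogen). The saddle point carries an S1-C7 bond order of 0.39 at the transition state and a C7-Br4 bond order of 0.44. S1-C7 has made 40% of its change in bond order, and C7-Br4 has made 55% of its change in bond order. The two forming and breaking bonds have made 47% of their change in bond order on average, and the structure has a synchronicity of 0.84 at the transition state. As to where the saddle point stands on the path, the blind forecast that the transition state would be central holds: the saddle point is central.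

Charge next. Sulfur carries 0.04 e on S1 at the reactant end of the path and 0.33 e on S1 at the transition state. The bromine has -0.05 e on Br4 at the reactant end of the path and -0.54 e on Br4 at the transition state. Partner A has given up 0.42 e of charge at the transition state, and partner B has taken up 0.42 e of charge at the transition state.

Then the frontier orbitals of the two molecules. The pair that matters for this electron flow places the HOMO of partner A at -6.2 eV at B3LYP-D3(BJ)/ma-def2-SVP (with p functions on hydrogen) and the LUMO of partner B at -1.8 eV at B3LYP-D3(BJ)/ma-def2-SVP (with p functions on hydrogen). The gap from the HOMO of partner A to the LUMO of partner B at B3LYP-D3(BJ)/ma-def2-SVP (with p functions on hydrogen), 4.4 eV, is smaller than the gap from the HOMO of partner B to the LUMO of partner A at B3LYP-D3(BJ)/ma-def2-SVP (with p functions on hydrogen), 8.6 eV.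

Energies now. Energies are given in electronic energy with zero-point energy at ωB97M-V/def2-TZVP//B3LYP-D3(BJ)/ma-def2-SVP (with p functions on hydrogen) in a conductor-like polarizable continuum model of acetonitrile, unless something else is named, and a barrier is counted from the complex of the two partners; the geometries were optimised in that medium too.

The cost at the saddle point splits by partner: the 1.0 kcal/mol of electronic energy to distort partner A, the 24.7 kcal/mol of electronic energy to distort partner B and the electronic interaction energy of -17.5 kcal/mol between them add up to the barrier of 8.2 kcal/mol in electronic energy above the separated molecules at B3LYP-D3(BJ)/ma-def2-SVP (with p functions on hydrogen) in a conductor-like polarizable continuum model of acetonitrile.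

Across the step the numbers give a reaction energy in electronic energy with zero-point energy between the minima at the two ends of the path at ωB97M-V/def2-TZVP//B3LYP-D3(BJ)/ma-def2-SVP (with p functions on hydrogen) in a conductor-like polarizable continuum model of acetonitrile that comes to -6.8 kcal/mol.

The climb itself comes out as a 20.8 kcal/mol barrier in electronic energy with zero-point energy above the complex of the two partners at ωB97M-V/def2-TZVP//B3LYP-D3(BJ)/ma-def2-SVP (with p functions on hydrogen) in a conductor-like polarizable continuum model of acetonitrile. The blind forecast of 16.0 kcal/mol for the barrier in electronic energy with zero-point energy above the complex of the two partners at ωB97M-V/def2-TZVP//B3LYP-D3(BJ)/ma-def2-SVP (with p functions on hydrogen) in a conductor-like polarizable continuum model of acetonitrile came out 4.8 kcal/mol too low.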